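Pair to keep: `C/[N:3]=[C:8](C(F)F)/[CH:5]=[C:6](/C)[O:7][C:1](C)=O>>C[N:3](/[C:8](C(F)F)=[CH:5]\[C:6](C)=[O:7])[C:1](C)=O` and `C/[N:3]=[CH:8]/[CH:5]=[C:6](/C)[O:7][C:1](C)=O>>C[N:3](/[CH:8]=[CH:5]\[C:6](C)=[O:7])[C:1](C)=O`. One class holds both reactions shown: taken from left to right as drawn, either one is a 1,5-shift of an acyl group from oxygen to nitrogen.

Single change between the two: C8 bears a difluoromethyl group in the difluoromethyl member and a hydrogen atom in the hydrogen member. Left-hand side, both members: an open chain in which N3, carrying a methyl group, is double-bonded to C8, C8 is singly bonded to C5, C5 is double-bonded to C6, and C6 holds O7, which carries the acetyl group through its carbonyl carbon C1. Right-hand side, both members: N3 carries that acetyl group and is now an amide nitrogen, and O7 is the oxygen of a ketone at C6. The new bond is N3-C1; O7-C1 is lost. Along the chain, C8-C5 rises to a double bond and C6-O7 rises to a double bond, while N3-C8 drops to a single bond and C5-C6 drops to a single bond. The changed group sits on C8 on each side, directly on an atom with two changing bonds, and next to N3, the atom that takes up C1. O7 stands further off, past C5 and C6.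

What is compared throughout is the electronic reaction energy at B3LYP-D3(BJ)/def2-SVP; a reaction energy is, for both members, the difference between the reactant and the product, each at its lowest located minimum, left-hand side subtracted from right-hand side; the four numbers rest on the structures optimised in the gas phase; lower means more negative or less positive, and a lower member is named only where the two differ by more than 1.0 kcal/mol. The difluoromethyl member has a reaction energy of -12.7 kcal/mol in the gas phase, the hydrogen member one of -9.5 kcal/mol, so that the difluoromethyl member lies 3.2 kcal/mol lower. In a conductor-like polarizable continuum model of toluene the reaction energy of the difluoromethyl member is -13.3 kcal/mol and that of the hydrogen member -10.4 kcal/mol, so that the difluoromethyl member lies 2.9 kcal/mol lower. The difference, the hydrogen member's reaction energy less the difluoromethyl member's, is what a formal exchange would cost or give: the hydrogen member's reaction forwards together with the difluoromethyl member's backwards. From the gas phase to the conductor-like model of toluene, -0.6 kcal/mol is the shift of the difluoromethyl member's reaction energy and -0.9 kcal/mol that of the hydrogen member's: the difference goes from +3.2 kcal/mol to +2.9 kcal/mol, a change of 0.3 kcal/mol. For this class the count runs over 168 pairs, which draw on 147 reactions: this change of medium shifts a reaction energy by 1.0 kcal/mol and the difference within a pair by 0.6 kcal/mol, median sizes; in eight pairs out of ten the difference changes by at most 1.2 kcal/mol; a lower member is named in the gas phase in 107 pairs; in the conductor-like model of toluene that member stays lower in 95, gives way in none, and the call is too close in 12; that count includes this pair. For one more pair from the class, no correction is applied: the difference in the gas phase is taken over in the conductor-like model of toluene, and eight times out of ten that misses by 1.2 kcal/mol or less; the lower member stays the lower in 95 of 107 pairs that can be ranked; for a single reaction energy the median shift is 1.0 kcal/mol, above the difference's 0.6 kcal/mol yet under two times that; the counts compare one setting with the other and give no verdict on the continuum model. This pair: a change of 0.3 kcal/mol in the difference, within the 1.2 kcal/mol that covers eight pairs in ten; in the gas phase as in the conductor-like model of toluene, the lower reaction energy belongs to the difluoromethyl member.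

How often such an estimate holds was counted on some computed cases of the class; for further cases it may hold less often.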